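What did the forecaster have in front of it, and what was kept back? It had the drawn structures, the list of bonds that change, the method and the medium. It had no energy, no length and no bond order from the calculation.

The structures themselves say a good deal. The starting material is `C[CH:7]1[CH2:9][O:2][CH2:3]1`, a ring of four atoms in which O2 sits between the methylene carbons C9 and C3, and both of these are joined to C7, the carbon that bears the methyl group. The products are `C[CH:7]=[CH2:9]` and `[O:2]=[CH2:3]`. To get from one to the other, C7-C3 breaks and C9-O2 breaks. C7-C9 rises to a double bond, and O2-C3 rises to a double bond as well. The reacting atoms form a ring of four atoms at the saddle point.

From there the forecaster reasoned as follows. It argued that a four-centre fragmentation of this kind cannot run with good orbital overlap in a symmetric fashion, so the barrier should lie above that of an allowed pericyclic step. The forecaster judged the carbon-carbon bond to be the weaker of the two breaking ring bonds. It reasoned that the methyl group on C7 would stabilise radical or cationic character developing at that carbon. C7-C3 was therefore expected to be the more stretched bond at the saddle point. C9-O2 was expected to be stretched by a smaller amount, since the forecaster thought that the oxygen lone pairs and the nascent carbonyl would keep it intact for a while. The forecaster pictured the step as a homolytic unzipping of the ring, and it expected the methyl group to ease the barrier slightly. On position, the forecaster assumed an endothermic step that would push the saddle point toward the products, and it thought that a lagging carbon-oxygen bond would hold it back; its guess was a central transition state.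

What has to be known before anything else? Whether the stationary point is a true saddle point, and how the bonds change along the path through it. The optimised structure has a single imaginary frequency of 1224i cm-1, and along the path the bonds change in one stage.

How long are the two breaking bonds there? Each needs its starting value. The path begins with C7-C3 measuring 1.54 Å at the reactant end of the path. At the top, the geometry has C7-C3 measuring 1.93 Å at the transition state. The forecast of 2.25 Å for C7-C3 came out 0.32 Å too long.

The carbon-oxygen bond is next, and it starts with C9-O2 measuring 1.43 Å at the reactant end of the path. The saddle point shows C9-O2 measuring 2.09 Å at the transition state. For this distance, the forecast of 1.95 Å for C9-O2 came out 0.14 Å too short, which counts as a hit.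

Lengths of two different kinds of bond are hard to set side by side, and bond orders offer a common scale. A word on definitions: bond orders are Wiberg bond orders in the IAO basis and charges are IAO charges, at B3LYP-D3(BJ)/def2-SVP. On that scale, the bond order of C7-C3 at the transition state, 0.48, is larger than that of C9-O2, 0.35. What of the two bonds that remain in the products? The same structure has C7-C9 with a bond order of 1.29 at the transition state and O2-C3 with a bond order of 1.34.

How far along is each breaking bond, counted against its own whole change? C7-C3 stands at 52% of its change in bond order, while C9-O2 stands at 64% of its change in bond order. The guess that C7-C3 would be the more stretched bond, with C9-O2 lagging, does not hold. Over both, the two breaking bonds have made 58% of their change in bond order on average. Where does that place the saddle point on the path? The blind forecast that the transition state would be central holds: the transition state is central.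

How high is it? An energy means nothing until its convention is fixed: unless something else is named, an energy here is an electronic energy at M06-2X/def2-TZVP on geometries from B3LYP-D3(BJ)/def2-SVP in the gas phase, and a barrier is counted from the minimum at the reactant end of the path. The two ends of the path are separated by a reaction energy of 8.8 kcal/mol in electronic energy between the minima at the two ends of the path at M06-2X/def2-TZVP//B3LYP-D3(BJ)/def2-SVP in the gas phase. Does the height depend on the functional? With the saddle point and the minima on both sides kept as optimised at B3LYP-D3(BJ)/def2-SVP, the barrier in electronic energy above the minimum at the reactant end of the path in the gas phase comes to 68.5 kcal/mol at B3LYP-D3(BJ)/def2-SVP, 70.0 kcal/mol at ωB97M-V/def2-TZVP and 71.5 kcal/mol at M06-2X/def2-TZVP. As to the height, the blind forecast of 60.0 kcal/mol for the barrier in electronic energy above the minimum at the reactant end of the path at M06-2X/def2-TZVP//B3LYP-D3(BJ)/def2-SVP in the gas phase came out 11.5 kcal/mol too low.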